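`CCc1ccc2[nH]cc([C:4](CC3CCCCC3)=[O:5])c(=O)c2c1.[RuH2:6]<-1<-2(<-[NH:1](CC[P]1(C)C)CC[P]2(C)C)<-[C-]#[O+]`

Begin with the organic partner, a quinolone. Its benzene half carries an ethyl group, its other ring holds a ring ketone and a nitrogen with its hydrogen, and the ring carbon beside the ring ketone bears the side-chain ketone C4-O5, with a cyclohexylmethyl group as the other substituent on C4. Its metal partner is a ruthenium hydride, and the whole step reads `CCc1ccc2[nH]cc([C:4](CC3CCCCC3)=[O:5])c(=O)c2c1.[RuH2:6]<-1<-2(<-[NH:1](CC[P]1(C)C)CC[P]2(C)C)<-[C-]#[O+]>>CCc1ccc2[nH]cc([C@@H:4](CC3CCCCC3)[O-:5])c(=O)c2c1.[RuH+:6]<-1<-2(<-[P](CC[NH:1]2CC[P]1(C)C)(C)C)<-[C-]#[O+]`. Where is the quinolone bound? The two molecules form one complex at the start. The source of the energies and coordinates is a neural network potential named OrbMol v2.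

Now read the metal. What sits on Ru6? The ligands on Ru6 at the start include carbon monoxide and an amine pincer with two dimethylphosphino arms. The amine nitrogen N1 carries H1 and is attached to Ru6, and Ru6 also holds H6 and a further hydride. Which atoms move? As drawn, C4-H6 forms while Ru6-H6 breaks. The step is a hydride transfer from ruthenium to a carbonyl carbon, which gives an ion pair. The drawing of the end puts a negative charge on O5 and a positive charge on Ru6, and C4 becomes a stereocentre bearing the former H6, O5, the cyclohexylmethyl group and the quinolone ring. The further hydride, the carbon monoxide and the pincer remain on Ru6.

The drawing leaves you some questions. How far has H6 travelled at the top of the path? Does H1 on N1 reach O5? Does H6 part from Ru6 entirely?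

Take the points in turn: before the step, at the transition state, after the step. No bond lengths are given for the start and the end, as too few were checked. What does the saddle point hold for H6? At the saddle point C4-H6 measures 1.64 Å, and at the saddle point Ru6-H6 comes to 1.74 Å. And for H1? N1-H1 is 1.03 Å at the saddle, and at the saddle point O5···H1 measures 1.90 Å. The frame around these atoms comes next. O5-C4 measures 1.26 Å in the transition structure, and Ru6-N1 reads 2.19 Å in the transition state. What of the angles at the hydrogens? The angle Ru6-H6-C4 measures 144° at the transition state, and at the saddle point the angle N1-H1-O5 comes to 156°. Where does it all finish? The step ends at an ion pair, in which O5 is held by H1 on N1, and at the end H6 still bridges to Ru6, a contact that is not drawn.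

Now turn to the energies. OrbMol v2 aims to copy ωB97M-V/def2-TZVPD; a small network taught at this level on like steps corrected its electronic energies. Zero-point energy is not part of the electronic energies, and a hydrogen moves in this step. The measure is gas-phase electronic energy, from the starting minimum. The path runs through a saddle point 7.7 kcal/mol above the start. Just one starting arrangement and conformer of the partners was followed. The ion pair faces a return barrier of 6.0 kcal/mol. Counted from the start, the final form is 1.7 kcal/mol higher.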